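`c1ccc(-c2cn[c:4]([NH:3][C:8]([c:5]3nccc[n:2]3)=[O:7])[cH:1]c2)cc1`

From the far end of the drawing, a phenyl ring is bonded to a pyridine ring, whose C4 stands between the ring nitrogen and C1. C4 carries the amide nitrogen N3, which holds H3 and is bonded to the carbonyl carbon C8. C8 bears O7 and, through C5, a pyrimidine ring, in which N2 is one of the two nitrogens beside C5. The moving part is the bond C8-N3. No bond forms or breaks: this is a rotation around the bond from carbon to nitrogen of an N-aryl amide. The side of O7 is held by H3 in the starting form and by C4 in the final form. OrbMol v2 (a neural network potential) gave both geometries and energies.

The forecaster had the kind of step, the drawing and a short note on the start, and no number. The start looked unusual to the forecaster: with the pyridine ring pressed against the pyrimidine ring, one or both rings probably left the amide plane, and H3 found no stabilising partner. The end looked like the ordinary amide, with H3 pointing at a pyrimidine nitrogen in a hydrogen-bonded contact, the hydrogen on C1 touching O7 weakly, and the whole system free to lie flat and conjugated, which placed it well below the start. At the saddle, the forecaster reasoned, the nitrogen lone pair left conjugation with the carbonyl, a loss made costly by the electron-poor pyrimidine acyl group and softened by the electron-poor pyridine ring competing for the same pair. The climb was reckoned first from the stable end, where the hydrogen bond was lost as well, and the gap between the two ends was then subtracted to give the barrier from the start. The C8-N3 axis was taken to stretch at the saddle, with N3 pyramidalised, as the partial double bond went.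

Barriers start from the starting minimum, in gas-phase electronic energy. The rotation climbs a barrier of 13.5 kcal/mol. The path started from a single initial conformer. The second minimum sits 7.5 kcal/mol below the first. The final form faces a return barrier of 21.0 kcal/mol. For the barrier the guess came to 11.0 kcal/mol, 2.5 kcal/mol too low. The guess for end minus start, -9.0 kcal/mol, ended up 1.5 kcal/mol too low. OrbMol v2 mimics ωB97M-V with def2-TZVPD.

At the top of the barrier C8-N3 measures 1.44 Å; it is 1.37 Å in the starting form and 1.36 Å in the final form. The forecast of 1.44 Å for the axis at the transition state met the computed value. The total of the bond angles around N3 goes from 359° in the starting form to about 345° at the top of the barrier and to 360° in the final form. C8-O7 measures 1.20 Å at the top of the barrier, against 1.21 Å in the starting form and 1.21 Å in the final form. At the top of the barrier both groups on N3 lean toward O7, one on each face of the carbonyl plane. In the starting form the dihedral angle O7-C8-N3-H3 is about 15°, at the top of the barrier 68°, in the final form about 180°. The dihedral angle O7-C8-N3-C4 reads -64° at the top of the barrier, against about -175° in the starting form and about 0° in the final form. N3-C4 turns as well on the way. In the starting form the twist about N3-C4 (zero when flat) is about 35°, at the top of the barrier about 35°, in the final form about 0°. C8-C5 turns as well on the way. At the top of the barrier the twist about C8-C5 (zero when flat) comes to about 40°; it is about 70° in the starting form and about 5° in the final form. The contact H3···N2 comes to 3.6 Å at the top of the barrier, against 3.8 Å in the starting form and 2.2 Å in the final form. Only one of the two ways over the top was followed.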